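Two bonds have to be made in `C[N+:4](=[CH2:8])[N-:5]C(=O)C(F)(F)F.c1csc([C:2]#[CH:9])c1>>C[N:4]1[CH2:8][C:2](c2cccs2)=[CH:9][N:5]1C(=O)C(F)(F)F`: C8-C2 and N5-C9. As drawn, no bond is broken outright. C8-N4 drops to a single bond, and C2-C9, a triple bond on the left, is drawn as a double bond on the right. Consider the left side atom by atom. The methylene carbon C8 is doubly bonded to N4, which carries a methyl group and a formal positive charge, while N5 carries the formal negative charge and the trifluoroacetyl group. In the other partner, C2 bears the thiophene ring and C9 bears the terminal hydrogen. C8 thus becomes joined to the ring-bearing carbon C2, and N5 to the terminal carbon C9. The product `CN1CC(c2cccs2)=CN1C(=O)C(F)(F)F` contains a new five-membered ring.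

As drawn, from left to right, this step is a 1,3-dipolar cycloaddition of an azomethine imine to an alkyne.

The saddle point of this step and the minima on both sides were optimised at B3LYP-D3(BJ)/def2-SVP in the gas phase, and each other level named below is a single point on those geometries. How high is the barrier at each level, and how far does the number differ from one level to another? How large is the reaction energy at each of them?

The setting, unless another is named: electronic energy, B3LYP-D3(BJ)/def2-SVP, the gas phase, with a barrier measured from the separated molecules. The reference for everything that comes next is a barrier of 6.9 kcal/mol at B3LYP-D3(BJ)/def2-SVP in the gas phase, in electronic energy, above the separated molecules. The balance of the whole step is a -62.3 kcal/mol reaction energy at B3LYP-D3(BJ)/def2-SVP in the gas phase, in electronic energy, between the separate, relaxed molecules of the two sides.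

What does the number become when the optimised structures are kept and a different level supplies the energy? The first single point keeps the basis set of the optimisation and gives a barrier of 15.4 kcal/mol at B3LYP/def2-SVP//B3LYP-D3(BJ)/def2-SVP in the gas phase, in electronic energy, above the separated molecules. For the whole step it gives a -54.2 kcal/mol reaction energy at B3LYP/def2-SVP//B3LYP-D3(BJ)/def2-SVP in the gas phase, in electronic energy, between the separate, relaxed molecules of the two sides. In electronic energy in the gas phase, the change from B3LYP-D3(BJ)/def2-SVP to B3LYP/def2-SVP//B3LYP-D3(BJ)/def2-SVP raises the barrier, counted from the separated molecules, by 8.5 kcal/mol.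

The next level brings another functional and another basis set at once. Its single point gives a barrier of 10.3 kcal/mol at M06-2X/6-31G(d)//B3LYP-D3(BJ)/def2-SVP in the gas phase, in electronic energy, above the separated molecules. The whole step comes to a -63.9 kcal/mol reaction energy at M06-2X/6-31G(d)//B3LYP-D3(BJ)/def2-SVP in the gas phase, in electronic energy, between the separate, relaxed molecules of the two sides. In electronic energy in the gas phase, the change from B3LYP-D3(BJ)/def2-SVP to M06-2X/6-31G(d)//B3LYP-D3(BJ)/def2-SVP raises the barrier, counted from the separated molecules, by 3.4 kcal/mol.

The last level has a functional and a basis set of its own. Its single point gives a barrier of 14.7 kcal/mol at ωB97X-D/def2-TZVP//B3LYP-D3(BJ)/def2-SVP in the gas phase, in electronic energy, above the separated molecules. The whole step now stands at a -59.6 kcal/mol reaction energy at ωB97X-D/def2-TZVP//B3LYP-D3(BJ)/def2-SVP in the gas phase, in electronic energy, between the separate, relaxed molecules of the two sides. In electronic energy in the gas phase, the change from B3LYP-D3(BJ)/def2-SVP to ωB97X-D/def2-TZVP//B3LYP-D3(BJ)/def2-SVP raises the barrier, counted from the separated molecules, by 7.8 kcal/mol.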